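Can you walk me through this step, `c1c2N[C@H]([CH2:7]Cc2ccc1)C(Nc1ccc(OC)cc1)=O.O=C1[N:5]([O:3])C(c2c1cccc2)=O>>COc1ccc(cc1)NC(=O)[C@@H]1Nc2c(cccc2)C[CH:7]1.c1cccc2C([N:5](C(=O)c12)[OH:3])=O`: how high is its barrier, and where does H7 sit at the transition state?

The forecaster judged C7 neither benzylic nor next to nitrogen. The forecaster reasoned that the radical formed there would be an ordinary secondary alkyl radical. It should get no delocalisation from the arene, no help from the nitrogen lone pair and no conjugation with the amide carbonyl. The forecaster was shown the structures, the bonds that change, the method and the questions, and no number.

The forecaster argued that the neighbouring amide carbon would slightly disfavour a polar transition state. The oxyl oxygen was thought to prefer hydridic hydrogens. The forecaster judged that the new oxygen-hydrogen bond of the hydroxy imide would be fairly weak beside an unactivated secondary carbon-hydrogen bond. The step should then be uphill, and its barrier should stand well above that for taking a hydrogen from the benzylic or alpha-amino positions of the same molecule. The forecaster assumed that the attraction holding the two partners together would be partly lost at the geometry of the transfer, and that this would raise the apparent barrier. From an uphill step the forecaster inferred a late transition state. H7 should lie closer to O3 than to C7.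

Now let us turn to the calculation. This is a hydrogen atom transfer to the phthalimide N-oxyl radical. Barriers count from the complex of the two partners, in gas-phase electronic energy. A neural network potential named OrbMol v2 supplied both geometries and energies. The potential was fitted to ωB97M-V/def2-TZVPD. A small network taught on related steps at the potential's target DFT level corrected the electronic energies.

The step as a whole carries a 17.1 kcal/mol reaction energy between the two end minima, where the products stay together as one complex. For the height of the step, the calculation arrives at a barrier that comes to 28.3 kcal/mol. The blind forecast of 20.0 kcal/mol for the barrier lies 8.3 kcal/mol under the calculated value. The barrier is counted from one conformer and arrangement of the partners, and a lower one is not ruled out.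

Look next at the nitrogen-oxygen bond of the imide: the reactant shows N5-O3 of length 1.25 Å at the path's start, the transition state an N5-O3 distance of 1.33 Å at the transition state and the product an N5-O3 distance of 1.37 Å at the end of the path.

Now for H7 itself, the subject of your question. On the carbon side, the reactant shows C7-H7 measuring 1.09 Å at the start of the path and the transition state shows C7-H7 at 1.35 Å in the transition state. The forecast of 1.33 Å for C7-H7 is 0.02 Å shorter than the calculated value. On the oxygen side, the product shows H7-O3 measuring 0.97 Å at the product end of the path and the transition state shows an H7-O3 distance of 1.17 Å in the transition state. The forecast of 1.19 Å for H7-O3 is 0.02 Å longer than the calculated value. Zero-point energy is left out of the electronic energies, and a hydrogen moves in this step.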